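The question is how high the barrier of the step `COC[NH2+:8][BH3-:1].C/[N:2]=[CH:4]/CCC#N>>COC[NH:8][BH2:1].C[NH:2][CH2:4]CCC#N` stands, how long its two forming bonds are at the transition state and what kind of transition state this is.

The forecaster pictured H1 passing from B1 to C4 and H8 passing from N8 to N2 through a single cyclic transition state. The step drawn here, read from left to right, is a transfer of two hydrogens from an amine borane to an imine. Partner A is `[BH3-:1][NH2+:8]COC`, which bears B1, H8, N8 and H1, and partner B is `C/[N:2]=[CH:4]/CCC#N`, which bears N2 and C4.

The drawing of partner A shows boron with a formal negative charge and three hydrogens, H1 among them. Beside it, N8 has a formal positive charge, two hydrogens, H8 among them, and a methoxymethyl group. The drawing of partner B shows N2 with a methyl group and a double bond to C4, and C4 has one hydrogen and a chain of two methylene groups that ends in the cyano group. The two products are `[BH2:1][NH:8]COC` and `C[NH:2][CH2:4]CCC#N`. Two bonds form, H8-N2 and H1-C4, and two break, H8-N8 and B1-H1. C4-N2 drops to a single bond. B1 and N8 stay bonded on both sides of the arrow. N8 keeps one hydrogen and the methoxymethyl group, and B1 keeps two hydrogens.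

The forecaster argued that charge should not build up strongly on either fragment. The forecaster reasoned that the reaction would be substantially exothermic because two strong bonds to hydrogen would replace a weaker boron-hydrogen bond and an ammonium-type nitrogen-hydrogen bond. The forecaster concluded that the transition state should not be late. It reasoned that the cyclic geometry would bring both transferring hydrogens near the midpoint of their journeys. The forecaster concluded that the transition state would be central. The forecaster inferred a figure for the barrier from this picture, and it inferred a length for each forming bond.

The answer starts with the forming bonds. The optimised structure has an H8-N2 distance of 1.35 Å at the transition state. The forecast of 1.45 Å for H8-N2 proved 0.10 Å too long, which counts as a hit. The path ends with an H8-N2 distance of 1.02 Å at the product end of the path. For the hydrogen bound for carbon, the computed structure has an H1-C4 distance of 1.47 Å at the transition state. The forecast of 1.50 Å for H1-C4 proved 0.03 Å too long, which counts as a hit. The path ends with an H1-C4 distance of 1.12 Å at the product end of the path.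

The two bonds that break start out with an H8-N8 distance of 1.03 Å at the reactant end of the path and a B1-H1 distance of 1.23 Å. The calculation then has an H8-N8 distance of 1.24 Å at the transition state and a B1-H1 distance of 1.37 Å.

Bond orders come next, and charges are IAO charges and bond orders are Wiberg bond orders in the IAO basis, at B3LYP-D3(BJ)/def2-SVP. The bond order of H8-N2 at the transition state, 0.40, and that of H1-C4, 0.38, are about the same. The bond order of H8-N8 at the transition state, 0.50, is smaller than that of B1-H1, 0.56. The heavy-atom framework of the ring has a bond order of 1.42 for C4-N2 at the transition state and a bond order of 0.94 for B1-N8.

Measured along the whole path, H8-N2 stands at 42% of its change in bond order, and H1-C4 stands at 40% of its change in bond order. For the bonds that break, H8-N8 stands at 41% of its change in bond order, and B1-H1 stands at 43% of its change in bond order. On average the four forming and breaking bonds stand at 42% of their change in bond order. On the position of the saddle point, the blind forecast that the transition state would be central holds: the saddle point is central. H8-N2, H1-C4, H8-N8 and B1-H1 are about equally far along at the transition state. The path runs in one stage, and along the path H8-N2 and H1-C4 change together.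

The energies remain. Here the level is ωB97M-V/def2-TZVP//B3LYP-D3(BJ)/def2-SVP in the gas phase, energies are told in electronic energy with zero-point energy and a barrier is measured from the separated molecules, save where something else is named. The overall step comes with a -25.3 kcal/mol reaction energy at ωB97M-V/def2-TZVP//B3LYP-D3(BJ)/def2-SVP in the gas phase, in electronic energy with zero-point energy, between the separate, relaxed molecules of the two sides.

The climb to the transition state can be split by partner. The 31.0 kcal/mol of electronic energy to distort partner A, the 13.5 kcal/mol of electronic energy to distort partner B and the electronic interaction energy of -41.4 kcal/mol between them add up to the barrier of 3.1 kcal/mol in electronic energy above the separated molecules at B3LYP-D3(BJ)/def2-SVP in the gas phase. Of the two distortions, the electronic distortion energy of partner A at B3LYP-D3(BJ)/def2-SVP in the gas phase, 31.0 kcal/mol, is larger than that of partner B, 13.5 kcal/mol.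

Two media can be set beside the gas phase. At B3LYP-D3(BJ)/def2-SVP, in electronic energy, the SMD (solvation model based on density) continuum model of acetonitrile in place of the gas phase raises the barrier, counted from the separated molecules, by 11.1 kcal/mol. At B3LYP-D3(BJ)/def2-SVP, in electronic energy, the SMD (solvation model based on density) continuum model of toluene in place of the gas phase raises the barrier, counted from the separated molecules, by 5.5 kcal/mol.

The last item is the height of the barrier across the methods. One set of structures, the saddle point and the minima on both sides as optimised at B3LYP-D3(BJ)/def2-SVP, gives a barrier in electronic energy with zero-point energy above the separated molecules in the gas phase of 14.9 kcal/mol at B3LYP/6-31G(d), 10.0 kcal/mol at M06-2X/def2-TZVP, 5.1 kcal/mol at PBE0-D3(BJ)/def2-TZVP and 11.7 kcal/mol at ωB97M-V/def2-TZVP. The blind forecast of 21.0 kcal/mol for the barrier in electronic energy with zero-point energy above the separated molecules at ωB97M-V/def2-TZVP//B3LYP-D3(BJ)/def2-SVP in the gas phase proved 9.3 kcal/mol too high.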